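`Cl[C:4](=[CH2:9])[CH:6]=[O:5].C1C[CH:1]=[CH:2]O1`

Bonds to make and break, straight off the drawing: C9-C2 and O5-C1 form, and no pair of bonded atoms comes apart in `Cl[C:4](=[CH2:9])[CH:6]=[O:5].C1C[CH:1]=[CH:2]O1>>Cl[C:4]1=[CH:6][O:5][C@H:1]2CCO[C@H:2]2[CH2:9]1`. As drawn, from left to right, this step is a hetero-Diels-Alder reaction of a heterodiene with an alkene. The heterodiene is `[CH2:9]=[C:4](Cl)[CH:6]=[O:5]`, an unsaturated aldehyde whose four-atom chain runs C9, C4, C6, O5. C9 is a methylene end, double-bonded to C4; C4 carries chlorine and is singly bonded to the aldehyde carbon C6; O5 is the carbonyl oxygen at the other end of the chain. The alkene is `[CH:1]1=[CH:2]OCC1`, a five-membered cyclic enol ether. Its double bond is C2-C1: C2 bears the ring oxygen, C1 bears a ring methylene, and each carries one hydrogen. The product is `Cl[C:4]1=[CH:6][O:5][C@H:1]2CCO[C@H:2]2[CH2:9]1`, a fused bicycle in which a new six-membered ring of C4, C6, O5, C1, C2 and C9 shares the C2-C1 edge with the five-membered ring. C6-O5 drops to a single bond. C9-C4 drops to a single bond. C2-C1 drops to a single bond. C4-C6 rises to a double bond. C1 and C2 are the two ring-fusion carbons, each drawn with defined stereochemistry. The geometries come from B3LYP-D3(BJ)/def2-SVP and stay the same at both levels; reaction energies are differences between the separate, relaxed molecules of the two sides; the energies are electronic, in the gas phase. The reaction energy of this step is -25.3 kcal/mol at B3LYP/def2-SVP, -31.8 kcal/mol at B3LYP-D3(BJ)/def2-SVP, a shift of -6.5 kcal/mol. Among the 174 steps counted for this class, shifts run from -8.8 kcal/mol to -5.6 kcal/mol in eight cases of ten, with a median of -6.8 kcal/mol; this step is among those counted and lies inside that span. For a further step of this class, the class's rule gives its reaction energy at B3LYP-D3(BJ)/def2-SVP as the one at B3LYP/def2-SVP less 6.8 kcal/mol, with a margin of 2.0 kcal/mol, that span's farthest reach from its median; what the margin covers is the shift's spread among the counted steps, not the error of either level. This step by the rule: -25.3 kcal/mol less 6.8 kcal/mol comes to -32.1 kcal/mol, where B3LYP-D3(BJ)/def2-SVP gives -31.8 kcal/mol; 0.3 kcal/mol apart, inside the margin.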